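The question is how the step `CS[C:7]1=[CH:4][C@@H:9]2[C:1](=O)[O:8][C@H:10]1[CH:6]=[C:11]2C(F)(F)F>>O=[C:1]=[O:8].CS[c:7]1[cH:10][cH:6][c:11](C(F)(F)F)[cH:9][cH:4]1` runs along its path and how high its barrier stands.

The reacting atoms include the two bridgeheads, C9 and C10, each of which carries one hydrogen. C9 holds the carbonyl carbon C1 and stands next to C11, and C11 bears the trifluoromethyl group. C10 holds the ring oxygen O8 and stands next to C7, and C7 bears the methylthio group. C1 and O8 are bonded to each other, and C1 also carries the carbonyl oxygen. These two atoms form a bridge between C9 and C10. The other two bridges are C4 with C7 on one side and C6 with C11 on the other. C4-C7 and C6-C11 are drawn double, C4 is bonded to C9, and C6 is bonded to C10. Counting round C9, C4, C7, C10, C6 and C11 gives a carbon ring of six atoms, and on the product side the same six carbons stand as a benzene ring, with the methylthio group on C7 and the trifluoromethyl group on C11. Two bonds break as drawn, C9-C1 and C10-O8, and C1 leaves with O8 and the carbonyl oxygen as carbon dioxide.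

As drawn, from left to right, this step is a retro-Diels-Alder loss of carbon dioxide from the bicyclic adduct of a 2-pyrone and an alkyne.

Two conventions apply from here on. Bond orders are Wiberg bond orders in the IAO basis and charges are IAO charges. Unless something else is named, an energy here is an electronic energy at B3LYP-D3(BJ)/def2-SVP in the gas phase, and a barrier is counted from the minimum at the reactant end of the path.

Along the path, the atoms to watch are C9 and C1 on one side, C10 and O8 on the other: at 3% of the stretch of the path in which the bonds change the electronic energy at B3LYP-D3(BJ)/def2-SVP in the gas phase is 5.8 kcal/mol above the minimum at the reactant end of the path, with C9-C1 at 1.57 Å (bond order 0.87), C10-O8 at 1.59 Å (0.82).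

Where on the path does the transition state lie? The transition state lies at 37% of the stretch of the path in which the bonds change.

How far have the bond changes come at that point? Judged by how far the bond changes have come at the transition state, 41% on average (under 40% early, over 60% late), the transition state is central; the per cent of the stretch says where it lies on the way, which is another measure. The path runs in one stage.

How high is the transition state? The climb comes out in the calculation as a barrier of 17.8 kcal/mol in electronic energy above the minimum at the reactant end of the path at B3LYP-D3(BJ)/def2-SVP in the gas phase. Beside it stands a barrier of 23.1 kcal/mol in electronic energy above the minimum at the reactant end of the path at ωB97M-V/def2-TZVP//B3LYP-D3(BJ)/def2-SVP in the gas phase.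

Back to C9-C1 and C10-O8 once more: at 74% of the stretch of the path in which the bonds change the electronic energy at B3LYP-D3(BJ)/def2-SVP in the gas phase is 2.5 kcal/mol below the minimum at the reactant end of the path, with C9-C1 at 2.13 Å (bond order 0.20), C10-O8 at 2.19 Å (0.08).

The point at 74% of that stretch is not the path's end: its energy stands 48.7 kcal/mol above the minimum at the product end of the path. The calculation gives a reaction energy of -51.2 kcal/mol in electronic energy between the minima at the two ends of the path at B3LYP-D3(BJ)/def2-SVP in the gas phase.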